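`O=[c:4]1[o:9][n:6][c:5](-[c:7]2ccccc2C2CCCC2)[o:1]1`

Take the drawing of this aryl dioxazolone and read off the groups. The five-membered ring runs C4, O9, N6, C5, O1 and back to C4. C4 is the ring carbonyl carbon, with its carbonyl oxygen outside the ring, and it sits between the two ring oxygens, O1 and O9. C5 sits between O1 and N6 and carries the aryl group through C7. N6 has no substituent of its own: it is bonded to O9 and, by a double bond as drawn, to C5. On the benzene ring, the carbon next to C7 bears a cyclopentyl group.

The reaction as drawn is `O=[c:4]1[o:9][n:6][c:5](-[c:7]2ccccc2C2CCCC2)[o:1]1>>O=[C:4]=[O:9].c1cc[c:7]([N:6]=[C:5]=[O:1])c(C2CCCC2)c1`. Two molecules stand on the right: carbon dioxide, `O=C=O`, and the aryl isocyanate, `O=C=Nc1ccccc1C1CCCC1`.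

Matching the atoms across the arrow tells what has to happen. C4 leaves with O9 and the carbonyl oxygen as carbon dioxide. For that, C4-O1 breaks and N6-O9 breaks, and the ring is gone. O9-C4 rises to a double bond in the carbon dioxide. The aryl group changes its partner: C7-C5 breaks and C7-N6 forms, which leaves N6 between C7 and C5 in the product. O1 stays on C5, and C5-O1 rises to a double bond, which completes the isocyanate end. The cyclopentyl group stays on its carbon next to C7 on both sides of the arrow, and none of its bonds is in the list of changes. Three bonds break and one forms, all in the same step. How high is the barrier for this rearrangement?

Each number in a solvent rests on single points at the gas-phase geometries, in electronic energy at B3LYP-D3(BJ)/def2-SVP, and is set against the gas phase; the barrier is counted from the minimum at the reactant end of the path; up to 0.5 kcal/mol counts as about the same.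

In the calculation the step has a barrier of 36.5 kcal/mol in the gas phase.

Acetonitrile lowers the barrier by 0.9 kcal/mol in the conductor-like model and lowers it by 0.9 kcal/mol in SMD.

Toluene lowers the barrier by 0.5 kcal/mol in the conductor-like model and lowers it by 0.1 kcal/mol in SMD: both count as about the same as in the gas phase.

Acetonitrile and toluene leave the barrier about where the other does, 0.4 kcal/mol apart, both in the conductor-like model.

By charge is meant the IAO charge.

The labelled atoms are the ring atoms C4, O9, N6, C5 and O1 of the dioxazolone and C7, the aryl carbon attached to C5; at them C7-N6 forms, C7-C5 breaks, N6-O9 breaks, C4-O1 breaks, C5-O1 rises to a double bond and O9-C4 rises to a double bond.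

At the transition state the labelled atoms bear 0.32 e more charge, signs aside, than at the reactant end of the path.

Of every 100 steps computed alike whose labelled atoms bear over 0.10 e more charge, signs aside, at the transition state, acetonitrile in the conductor-like model lowers the barrier in 62, leaves it about the same in 21 and raises it in 17: this step is one of the 62 with the lower barrier; in SMD acetonitrile lowers this step's barrier.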